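A: The drawing first: `CC(=O)OC[C:9](=O)[O:8]/[CH:3]=[CH:1]\[CH:6]=[N:2]\C>>CC(=O)OC[C:9](=O)[N:2](C)/[CH:6]=[CH:1]\[CH:3]=[O:8]`. The forecaster thought at once of the lone pair on N2 attacking C9. It expected the O8-C9 bond to loosen during that attack.

B: What is this step called?

A: The step drawn here, read from left to right, is a 1,5-shift of an acyl group from oxygen to nitrogen.

B: What would bring N2 within reach of C9?

A: The forecaster reasoned that the cis double bond would hold the two atoms close. It expected the attack to be well aligned for the same reason.

B: How hard should that attack be?

A: The forecaster judged the imine nitrogen to be a modest nucleophile. It thought the ester carbonyl would be somewhat deactivated by O8. It expected some help from the substituent on C9. The forecaster argued that nothing around the molecule would stabilise a dipolar transition state. It reasoned that the intramolecular arrangement would keep the entropic cost down. It concluded with a figure for the barrier that weighed these pressures against each other.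

B: And what should the transition state look like?

A: The forecaster pictured C9 as roughly tetrahedral there. It expected N2-C9 to be somewhat longer than O8-C9, since nitrogen-carbon bonds should be inherently longer. The forecaster reasoned that a true carbonyl and an amide in the product should make the step downhill. It assumed that such a step would pull only weakly toward the reactant side. It concluded that the transition state would be central.

B: How high is the climb in the calculation?

A: For the energies, the level is M06-2X/def2-TZVP//B3LYP-D3(BJ)/def2-SVP in the gas phase and the energies are given in free energy (harmonic, 1 atm), unless something else is named; a barrier is counted from the minimum at the reactant end of the path. The calculation gives a 12.9 kcal/mol barrier in free energy (harmonic, 1 atm) above the minimum at the reactant end of the path at M06-2X/def2-TZVP//B3LYP-D3(BJ)/def2-SVP in the gas phase. The blind forecast of 24.0 kcal/mol for the barrier in free energy (harmonic, 1 atm) above the minimum at the reactant end of the path at M06-2X/def2-TZVP//B3LYP-D3(BJ)/def2-SVP in the gas phase came out 11.1 kcal/mol too high.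

B: And the product end?

A: The path ends with a reaction energy in free energy (harmonic, 1 atm) between the minima at the two ends of the path at M06-2X/def2-TZVP//B3LYP-D3(BJ)/def2-SVP in the gas phase that comes to -3.6 kcal/mol.

B: Now the bond that forms.

A: The optimised transition state has N2-C9 measuring 1.87 Å at the transition state. The forecast of 1.90 Å for N2-C9 came out 0.03 Å too long, which counts as a hit. The path then reaches N2-C9 measuring 1.42 Å at the product end of the path.

B: And the bond that breaks?

A: The reactant has O8-C9 measuring 1.37 Å at the reactant end of the path. The transition state has O8-C9 measuring 1.52 Å at the transition state. The forecast of 1.75 Å for O8-C9 came out 0.23 Å too long.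

B: What do the bond orders say of the chain between O8 and N2?

A: The charges are IAO charges and the bond orders are of Wiberg's kind, in the IAO basis, at B3LYP-D3(BJ)/def2-SVP. The saddle point has C3-O8 with a bond order of 1.22 at the transition state and C6-C1 with a bond order of 1.21. Beside them stand N2-C6 with a bond order of 1.68 and C1-C3 with a bond order of 1.59.

B: What of the charges on the two atoms that bond?

A: The reactant carries a charge of -0.26 e on N2 at the reactant end of the path and a charge of 0.53 e on C9. The transition state carries a charge of -0.18 e on N2 at the transition state and a charge of 0.49 e on C9.

B: How far have the two main bonds come?

A: The saddle point has N2-C9 with a bond order of 0.45 and O8-C9 with a bond order of 0.72. N2-C9 has covered 42% of the way to its product bond order. O8-C9 has covered 28% of the way to its product bond order. The two forming and breaking bonds have made 35% of their change in bond order on average. The blind forecast that the transition state would be central does not hold: this is an early transition state.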